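The groups around the reacting atoms can all be read from the drawing: `COC(=O)C[C:9]#[N+:4][N-:8]/[C:3](OC)=[N:5]/C>>COC(=O)C[c:9]1[n:5](C)[c:3](OC)[n:8][n:4]1`.

The step drawn here, read from left to right, is a ring closure of an N-imidoyl nitrile imine to a 4H-1,2,4-triazole.

On the left, C9 carries a methylene that leads on to a methyl ester, and C9 is triple-bonded to N4. N4 bears a formal plus charge and its neighbour N8 a formal minus charge. N8 is singly bonded to C3, which bears a methoxy group and is double-bonded to N5, and N5 carries a methyl group. The reactant is an open chain, with C9 at one end of the reacting stretch and N5 at the other. On the right stands a neutral five-membered ring of two carbons and three nitrogens, carrying a methoxy group, a methyl group and the ester side chain. The one new bond is C9-N5, which closes the ring and places the methyl-bearing N5 between C9 and C3. No bond breaks. In a drawing of the product with localised double bonds, C9-N4 drops to a double bond, N8-C3 rises to a double bond, and C3-N5 drops to a single bond. The formal charges on N4 and N8 are gone in the product.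

Both levels are run on one set of geometries, from B3LYP-D3(BJ)/def2-SVP; a reaction energy is the difference between the reactant and the product, each at its lowest located minimum; electronic energies in the gas phase are used throughout. This step's reaction energy is -56.2 kcal/mol at B3LYP-D3(BJ)/def2-SVP and -63.8 kcal/mol at ωB97M-V/def2-TZVP: a shift of -7.6 kcal/mol. In this class, with 65 steps counted, the median shift is -7.5 kcal/mol and eight of ten fall between -8.4 kcal/mol and -6.3 kcal/mol; this step, one of those counted, lies inside that span. For a further step in this class, take 7.5 kcal/mol off its reaction energy at B3LYP-D3(BJ)/def2-SVP to estimate the one at ωB97M-V/def2-TZVP; 1.2 kcal/mol is the margin, that span's farthest reach from its median; it is the shift's spread that the margin measures: how near either level comes to the true value is another matter. Applied to this step, the rule turns -56.2 kcal/mol into -63.7 kcal/mol (less 7.5 kcal/mol), where ωB97M-V/def2-TZVP gives -63.8 kcal/mol; the two values lie 0.1 kcal/mol apart, inside the margin; if the 7.5 kcal/mol is left out, the gap comes to 7.6 kcal/mol.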